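What has to be known at the start is where the frontier orbitals of the two molecules lie: partner A is `Cl[C:2]1=[CH:6]C[CH:4]=[CH:5]1`, which bears C2, C4, C5 and C6, and partner B is `[CH2:1]=[C:8](OC(C)=O)C(=O)OC`, which bears C1 and C8. The calculation places the HOMO of partner A at -6.2 eV at B3LYP-D3(BJ)/def2-SVP and the LUMO of partner A at -0.9 eV at B3LYP-D3(BJ)/def2-SVP. For partner B it has the HOMO of partner B at -7.5 eV at B3LYP-D3(BJ)/def2-SVP and the LUMO of partner B at -1.4 eV at B3LYP-D3(BJ)/def2-SVP. Which pairing of an occupied with an empty orbital is the closer one? The gap from the HOMO of partner A to the LUMO of partner B at B3LYP-D3(BJ)/def2-SVP, 4.8 eV, is smaller than the gap from the HOMO of partner B to the LUMO of partner A at B3LYP-D3(BJ)/def2-SVP, 6.6 eV. Now the step itself, as drawn: `Cl[C:2]1=[CH:6]C[CH:4]=[CH:5]1.COC(=O)[C:8](OC(C)=O)=[CH2:1]>>COC(=O)[C@:8]1(OC(C)=O)[C@H:4]2C[C@H:6]([C:2](Cl)=[CH:5]2)[CH2:1]1`. The step drawn here, read from left to right, is a Diels-Alder reaction.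

A careful reader takes stock of the drawing before trusting anything else. Two bonds form, C6-C1 and C4-C8. C6-C2, C5-C4 and C1-C8 drop to single bonds, and C2-C5 rises to a double bond. C2 carries the chlorine. C8 carries the acetoxy group and the methoxycarbonyl group, and C1 is a methylene end. With both groups on C8 and the chlorine on C2, do the two new bonds advance at one pace, and does an intermediate lie between them?

How long are those bonds at the saddle point? The optimised structure has lengths of 1.99 Å for C6-C1 and 2.57 Å for C4-C8 at the transition state. A distance alone leaves progress unmeasured, and for progress, bond orders are Wiberg bond orders in the IAO basis and charges are IAO charges, at B3LYP-D3(BJ)/def2-SVP. The same structure carries C6-C1 with a bond order of 0.50 at the transition state and C4-C8 with a bond order of 0.20. How much of the way does that represent? C6-C1 has covered 52% of the way to its product bond order, while C4-C8 has covered 22% of the way to its product bond order. In what sequence do they change? Along the path C6-C1 changes before C4-C8. Is there a halt on the way? The path has a single stage. And where between reactant and product does the saddle lie? The saddle point is early.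

Did charge actually travel across the smaller orbital gap, or is that gap only a number? Partner A has given up 0.15 e of charge at the transition state, and partner B has taken up 0.15 e of charge at the transition state.

Only now comes the question of height. Unless the sentence names something else, read every energy as electronic energy at B3LYP-D3(BJ)/def2-TZVP on geometries from B3LYP-D3(BJ)/def2-SVP in the gas phase and every barrier as measured from the separated molecules. The path computed for this step runs through the endo saddle point. The climb comes out as a barrier that comes to 14.2 kcal/mol above the separated molecules, in electronic energy at B3LYP-D3(BJ)/def2-TZVP//B3LYP-D3(BJ)/def2-SVP in the gas phase. What does it cost to bend each partner into shape, and what comes back between them? The 15.8 kcal/mol of electronic energy to distort partner A, the 12.8 kcal/mol of electronic energy to distort partner B and the electronic interaction energy of -19.7 kcal/mol between them add up to the barrier of 8.9 kcal/mol in electronic energy above the separated molecules at B3LYP-D3(BJ)/def2-SVP in the gas phase. Where does the step end? Its end point lies at a reaction energy that comes to -23.4 kcal/mol between the separate, relaxed molecules of the two sides, in electronic energy at B3LYP-D3(BJ)/def2-TZVP//B3LYP-D3(BJ)/def2-SVP in the gas phase. On the same geometries the more reliable ωB97M-V/def2-TZVP gives this step a barrier of 17.2 kcal/mol and a reaction energy of -33.7 kcal/mol.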